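What is the barrier of this step, when several different numbers all claim that name?

Start with the drawing: `Fc1ccc([N:6]=[N+:3]=[N-:1])cc1.Cl[C:7]#[CH:5]>>Fc1ccc(-[n:6]2[n:3][n:1][c:7](Cl)[cH:5]2)cc1`. The azide nitrogen N6 carries a phenyl ring with fluorine in the para position. On the other partner, C7 carries the chlorine and C5 carries a hydrogen. The new bonds are N6-C5 and N1-C7. The product holds a five-membered ring with three nitrogens in a row.

The step drawn here, read from left to right, is a 1,3-dipolar cycloaddition of an azide to an alkyne.

The forecaster reasoned that an azide was a fairly poor dipole and a terminal alkyne a poor partner for it. It thought the fluorinated ring would hardly change the azide's reactivity. The chlorine should lower the alkyne's empty orbital, but its lone pairs should offset part of that help. The forecaster expected a barrier somewhat below that of a plain aryl azide with acetylene. The forecaster reasoned that two strong sigma bonds would replace weaker pi bonds. The step should therefore run strongly downhill, and the two halogens should change that only marginally.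

Now for the numbers. The setting, unless another is named: electronic energy, ωB97M-V/def2-TZVP//B3LYP-D3(BJ)/def2-SVP, the gas phase, with a barrier measured from the separated molecules.

Bare electronic energy comes first, and the calculation arrives at a 21.4 kcal/mol barrier in electronic energy above the separated molecules at ωB97M-V/def2-TZVP//B3LYP-D3(BJ)/def2-SVP in the gas phase. The blind forecast of 24.5 kcal/mol for the barrier in electronic energy above the separated molecules at ωB97M-V/def2-TZVP//B3LYP-D3(BJ)/def2-SVP in the gas phase proved 3.1 kcal/mol too high.

Zero-point energy is the energy of vibration that every molecule keeps even in its lowest state. With that term included, the step shows a 21.8 kcal/mol barrier in electronic energy with zero-point energy above the separated molecules at ωB97M-V/def2-TZVP//B3LYP-D3(BJ)/def2-SVP in the gas phase. Enthalpy is the next stop, with a 21.3 kcal/mol barrier in enthalpy above the separated molecules at ωB97M-V/def2-TZVP//B3LYP-D3(BJ)/def2-SVP in the gas phase. The climb in free energy comes out as a 32.3 kcal/mol barrier in free energy (harmonic, 1 atm) above the separated molecules at ωB97M-V/def2-TZVP//B3LYP-D3(BJ)/def2-SVP in the gas phase. The treatment of the low modes brings us to a 33.1 kcal/mol barrier in free energy (low modes after Grimme, 1 atm) above the separated molecules at ωB97M-V/def2-TZVP//B3LYP-D3(BJ)/def2-SVP in the gas phase. A change of standard state then leaves a 31.2 kcal/mol barrier in free energy (low modes after Grimme, 1 M) above the separated molecules at ωB97M-V/def2-TZVP//B3LYP-D3(BJ)/def2-SVP in the gas phase.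

So far every count has begun at the separated molecules. The two partners can also form a complex, and the count can begin there. From that complex the climb stands at a 24.5 kcal/mol barrier in electronic energy above the complex of the two partners at ωB97M-V/def2-TZVP//B3LYP-D3(BJ)/def2-SVP in the gas phase.

The two zeros can also be compared at the level of the geometries. Counted from the complex of the two partners the barrier in electronic energy at B3LYP-D3(BJ)/def2-SVP in the gas phase is 4.3 kcal/mol higher than counted from the separated molecules. One caution: in a basis of this size each partner borrows the other's basis functions once the two are close, which lowers the complex and the transition state by a few kcal/mol against the separated molecules (basis-set superposition).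

Last comes the question of where the step leads. The path arrives at a reaction energy that comes to -73.1 kcal/mol in electronic energy between the minima at the two ends of the path at ωB97M-V/def2-TZVP//B3LYP-D3(BJ)/def2-SVP in the gas phase. The geometry level shows a reaction energy that comes to -70.4 kcal/mol in electronic energy between the minima at the two ends of the path at B3LYP-D3(BJ)/def2-SVP in the gas phase. The separate molecules show a reaction energy that comes to -76.2 kcal/mol in electronic energy between the separate, relaxed molecules of the two sides at ωB97M-V/def2-TZVP//B3LYP-D3(BJ)/def2-SVP in the gas phase. The blind forecast of -60.0 kcal/mol for the reaction energy in electronic energy between the separate, relaxed molecules of the two sides at ωB97M-V/def2-TZVP//B3LYP-D3(BJ)/def2-SVP in the gas phase proved 16.2 kcal/mol too high.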